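In `C/[N:4]=[N+:1](\C)[N-:6]c1ccccc1F.Cl[C:2]#[CH:9]>>C[N:4]1[N:1](C)[N:6](c2ccccc2F)[C:2](Cl)=[CH:9]1` two bonds have to be made, N4-C9 and N6-C2, and no bond has to be broken outright. N4-N1 drops to a single bond, and C9-C2 drops to a double bond.

What does the nitrogen chain bring? In `C/[N:4]=[N+:1](\C)[N-:6]c1ccccc1F` three nitrogens stand in a row, N4, N1 and N6. N4 carries a methyl group and is doubly bonded to N1. N1 carries the second methyl group and a formal positive charge. N6 carries a formal negative charge and a fluorophenyl group, whose fluorine stands on the ring carbon next to the one bonded to N6. The two ends of the chain, N4 and N6, each have two neighbours as drawn, and N1 has three.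

What does the other molecule bring? In `[CH:9]#[C:2]Cl` a triple bond joins C2 and C9. C2 carries the chlorine and C9 carries the hydrogen.

Which end meets which? As drawn, C9, the carbon with the hydrogen, bonds to N4, the nitrogen with the methyl group at the end of the chain. C2, the carbon with the chlorine, bonds to N6, the nitrogen with the fluorophenyl group.

What comes out? `C[N:4]1[CH:9]=[C:2](Cl)[N:6](c2ccccc2F)[N:1]1C` is a neutral five-membered ring, with N4, N1, N6, C2 and C9 in that sequence around it, closed by the bond from C9 back to N4. Each of the three nitrogens now has three neighbours: a methyl group stands on N4 and on N1, and the fluorophenyl group stands on N6. C2 still bears the chlorine, C9 still bears the hydrogen, and the two carbons are joined by a double bond. N1-N6 is drawn as a single bond on both sides of the reaction.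

What does the saddle point between these structures look like? There the reacting atoms form a ring of five atoms.

How high is the barrier to that saddle point?

No structure was relaxed in a solvent: each number there rests on single points at the gas-phase geometries and is set against the gas phase; energies are electronic, at B3LYP-D3(BJ)/def2-SVP, the barrier counted from the complex of the two partners; 0.5 kcal/mol or less counts as about the same. The calculation gives the step a barrier of 16.9 kcal/mol in the gas phase. For acetonitrile, the conductor-like model raises the barrier by 1.4 kcal/mol; SMD raises it by 1.0 kcal/mol. For toluene, the conductor-like model raises the barrier by 0.8 kcal/mol; SMD raises it by 0.2 kcal/mol: the second counts as about the same as in the gas phase. In the conductor-like model the barrier comes out 0.6 kcal/mol higher in acetonitrile than in toluene.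

By charge is meant the IAO charge. The labelled atoms are the nitrogens N4, N1 and N6 of the chain and the carbons C2 and C9 of the triple bond: N4-C9 and N6-C2 form, N4-N1 drops to a single bond, C9-C2 drops to a double bond, and N1-N6 is drawn single on both sides. Signs aside, the labelled atoms bear 0.24 e less charge at the transition state than at the reactant end of the path. In every 100 steps computed alike whose labelled atoms bear over 0.10 e less charge, signs aside, at the transition state, acetonitrile in the conductor-like model lowers the barrier in 31, raises it in 34 and leaves it about the same in 35: this step belongs to the 34 with the higher barrier; in SMD acetonitrile raises this step's barrier.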